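Let us start with what stands on the board. We have `C=[C:7]=[O:3]` and `C[C:1](C)=[CH:5]N`. In the first molecule C7 is the middle carbon, doubly bonded to O3 on one side and to a methylene end on the other. In the second molecule C1 carries two methyl groups, and its neighbour C5 carries one hydrogen and the amino group.

Now the product, `C=[C:7]1[O:3][CH:5](N)[C:1]1(C)C`. C1-C7 forms and C5-O3 forms, so a ring closes. C1-C5 drops to a single bond, and C7-O3 drops to a single bond as well. The methylene end stays doubly bonded to C7, outside the ring, and the two methyl groups and the amino group stay on their carbons. At the saddle point the reacting atoms C1, C7, O3 and C5 form a ring of four atoms.

We found that saddle point, and the minima on both sides of it, at B3LYP-D3(BJ)/def2-SVP; every other level is a single point on those geometries.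

What do we want to know? How high is the barrier for this ring closure, and by how much does that number differ when we name another level on the same structures? What does the dispersion term contribute?

We fix our convention before any energy goes on the board: unless something else is named, an energy here is an electronic energy at B3LYP-D3(BJ)/def2-SVP in the gas phase, and a barrier is counted from the separated molecules.

We take the dispersion term to begin with: at B3LYP-D3(BJ)/def2-SVP, in electronic energy, the D3(BJ) dispersion term lowers the barrier, counted from the separated molecules, by 6.6 kcal/mol. Then we turn to the other single-point level, where going from B3LYP-D3(BJ)/def2-SVP to M06-2X/def2-TZVP//B3LYP-D3(BJ)/def2-SVP, in electronic energy in the gas phase, raises the barrier, counted from the separated molecules, by 1.1 kcal/mol.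

With the shifts written down, we put the barriers themselves beside the drawing: on the geometries optimised at B3LYP-D3(BJ)/def2-SVP, the saddle point's and those of the minima on both sides, the barrier in electronic energy above the separated molecules in the gas phase comes to 18.7 kcal/mol at B3LYP-D3(BJ)/def2-SVP, 25.2 kcal/mol at B3LYP/def2-SVP and 19.8 kcal/mol at M06-2X/def2-TZVP.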